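In the ketene `CC(C)(C)C=[C:9]=[O:5]`, the central carbon C9 is double-bonded to O5 and to a carbon that bears a tert-butyl group. In the ketene `C[C:2](Cl)=[C:7]=O`, the central carbon C7 is double-bonded to its own oxygen and to C2, which carries a methyl group and a chlorine atom. The reaction as drawn joins them: `CC(C)(C)C=[C:9]=[O:5].C[C:2](Cl)=[C:7]=O>>CC(C)(C)/C=[C:9]1\[O:5][C:7](=O)[C@@:2]1(C)Cl`. The step drawn here, read from left to right, is a [2+2] cycloaddition of two ketenes to a 4-alkylidene beta-lactone (the diketene type). C2-C9 and C7-O5 form, while C2-C7 and C9-O5 each drop to a single bond. The product holds a four-membered ring with an exocyclic double bond.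

The forecaster reasoned that the chlorine on C2 would make C7 a much stronger electrophile and lower the barrier. The forecaster expected the tert-butyl group to raise the barrier a little. The forecaster reasoned that ketenes were fairly stable cumulenes (probably a mistake here, as ketenes like these are highly reactive) and that the new four-membered ring would cost energy. The forecaster judged that trading two pi bonds for two sigma bonds should still make the step downhill, though only moderately.

Energies are given in electronic energy at ωB97M-V/def2-TZVP//B3LYP-D3(BJ)/def2-SVP in the gas phase, unless something else is named, and a barrier is counted from the separated molecules. The climb to the saddle point is a barrier in electronic energy above the separated molecules at ωB97M-V/def2-TZVP//B3LYP-D3(BJ)/def2-SVP in the gas phase that comes to 18.1 kcal/mol. The blind forecast of 21.0 kcal/mol for the barrier in electronic energy above the separated molecules at ωB97M-V/def2-TZVP//B3LYP-D3(BJ)/def2-SVP in the gas phase came out 2.9 kcal/mol too high. Across the whole step the calculation finds a reaction energy in electronic energy between the separate, relaxed molecules of the two sides at ωB97M-V/def2-TZVP//B3LYP-D3(BJ)/def2-SVP in the gas phase that comes to -34.8 kcal/mol. The blind forecast of -19.0 kcal/mol for the reaction energy in electronic energy between the separate, relaxed molecules of the two sides at ωB97M-V/def2-TZVP//B3LYP-D3(BJ)/def2-SVP in the gas phase came out 15.8 kcal/mol too high.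

Vibrations enter next, and going from electronic energy to electronic energy with zero-point energy at B3LYP-D3(BJ)/def2-SVP in the gas phase moves the barrier, counted from the separated molecules, by 0.9 kcal/mol, which counts as about the same. For enthalpy, the saddle point has a barrier in enthalpy above the separated molecules at ωB97M-V/def2-TZVP//B3LYP-D3(BJ)/def2-SVP in the gas phase that comes to 18.4 kcal/mol. The harmonic treatment of free energy yields a barrier in free energy (harmonic, 1 atm) above the separated molecules at ωB97M-V/def2-TZVP//B3LYP-D3(BJ)/def2-SVP in the gas phase that comes to 32.1 kcal/mol. Going from electronic energy to free energy (harmonic, 1 atm) at B3LYP-D3(BJ)/def2-SVP in the gas phase raises the barrier, counted from the separated molecules, by 14.0 kcal/mol. The treatment of low modes after Grimme gives each vibration an entropy between that of a harmonic oscillator and that of a free rotor, closer to the rotor the softer the vibration, while zero-point energy and enthalpy stay harmonic. With that treatment the saddle point has a barrier in free energy (low modes after Grimme, 1 atm) above the separated molecules at ωB97M-V/def2-TZVP//B3LYP-D3(BJ)/def2-SVP in the gas phase that comes to 32.8 kcal/mol. A change of standard state brings a barrier in free energy (harmonic, 1 M) above the separated molecules at ωB97M-V/def2-TZVP//B3LYP-D3(BJ)/def2-SVP in the gas phase that comes to 30.2 kcal/mol and a barrier in free energy (low modes after Grimme, 1 M) above the separated molecules at ωB97M-V/def2-TZVP//B3LYP-D3(BJ)/def2-SVP in the gas phase that comes to 30.9 kcal/mol.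

A second starting point gives a barrier in electronic energy above the complex of the two partners at ωB97M-V/def2-TZVP//B3LYP-D3(BJ)/def2-SVP in the gas phase that comes to 22.2 kcal/mol. As a zero for the free energy, it gives a barrier in free energy (harmonic, 1 M) above the complex of the two partners at ωB97M-V/def2-TZVP//B3LYP-D3(BJ)/def2-SVP in the gas phase that comes to 26.3 kcal/mol. Counted from the complex of the two partners the barrier in electronic energy at B3LYP-D3(BJ)/def2-SVP in the gas phase is 6.1 kcal/mol higher than counted from the separated molecules. The depth of the complex is no sharp number here: in a double-zeta basis close partners borrow each other's basis functions, and that lowers both the complex and the transition state by a few kcal/mol against the separated molecules.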